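Let us put the step on the board: `C[C:1](C)([C:3](=O)O)[C:6](C)(N)[CH3:2]>>C[C:1](C)=[C:6](C)N.O=[C:3](O)[CH3:2]`. Two bonds have to break, C1-C3 and C6-C2, and one new bond forms, C2-C3, while C1-C6 rises to a double bond. Now we look at what that does to the atoms. C1 carries two methyl groups and the carboxyl carbon C3. C6 carries a methyl group, the amino group and the methyl carbon C2, and C2 is the group that has to travel. C2 leaves C6 and ends up on C3, and C3 leaves C1 in the same step. What remains is `C[C:1](C)=[C:6](C)N`, with the amino group still on C6, and beside it `[CH3:2][C:3](=O)O`, in which C3 now holds C2.

At the saddle point the reacting atoms C1, C6, C2 and C3 form a ring of four atoms. We have that saddle point and the minima on both sides from an optimisation at B3LYP-D3(BJ)/def2-SVP in the gas phase. Every other level we talk about here is a single point on those geometries. Two questions go on the board. How high is this barrier? And how far does the number differ from level to level?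

Barriers are counted from the minimum at the reactant end of the path; unless something else is named they are given in electronic energy, in the gas phase, at B3LYP-D3(BJ)/def2-SVP. For the step on the board the calculation gives a barrier of 72.7 kcal/mol in electronic energy above the minimum at the reactant end of the path at B3LYP-D3(BJ)/def2-SVP in the gas phase. Beside it we write a reaction energy of 9.0 kcal/mol in electronic energy between the minima at the two ends of the path at B3LYP-D3(BJ)/def2-SVP in the gas phase.

Now we keep those geometries and change the level. We begin with B3LYP/def2-SVP, whose name keeps the basis set. On this pass we arrive at a barrier of 72.8 kcal/mol in electronic energy above the minimum at the reactant end of the path at B3LYP/def2-SVP//B3LYP-D3(BJ)/def2-SVP in the gas phase. Its companion on the board is a reaction energy of 5.8 kcal/mol in electronic energy between the minima at the two ends of the path at B3LYP/def2-SVP//B3LYP-D3(BJ)/def2-SVP in the gas phase. Set against B3LYP-D3(BJ)/def2-SVP, B3LYP/def2-SVP//B3LYP-D3(BJ)/def2-SVP moves the barrier, counted from the minimum at the reactant end of the path, by 0.1 kcal/mol, which counts as about the same, both in electronic energy in the gas phase.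

One last single point remains on those geometries, with a new name in both its parts. For the climb we now write a barrier of 76.7 kcal/mol in electronic energy above the minimum at the reactant end of the path at M06-2X/def2-TZVP//B3LYP-D3(BJ)/def2-SVP in the gas phase. At the side we note a reaction energy of 12.6 kcal/mol in electronic energy between the minima at the two ends of the path at M06-2X/def2-TZVP//B3LYP-D3(BJ)/def2-SVP in the gas phase. Set against B3LYP-D3(BJ)/def2-SVP, M06-2X/def2-TZVP//B3LYP-D3(BJ)/def2-SVP raises the barrier, counted from the minimum at the reactant end of the path, by 4.0 kcal/mol, both in electronic energy in the gas phase.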